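`CC[C:2]#[N+:5][CH2-:3].O=C1OC[CH:4]=[CH:8]1`

Trust nothing yet, and begin with the drawing. The first partner carries an ethyl group on C2. C2 is triply bonded to N5, which bears a positive formal charge, and N5 is joined to C3, a methylene end with a negative formal charge. The second partner is a five-membered ring that holds an ester group. In that ring C4 and C8 are the two carbons of the double bond, and each carries one hydrogen. C8 sits next to the carbonyl carbon of the ester group. C4 sits next to the ring methylene, and that methylene is bonded to the ring oxygen. The two alkene carbons thus have different neighbours.

Written out, the step is `CC[C:2]#[N+:5][CH2-:3].O=C1OC[CH:4]=[CH:8]1>>CC[C:2]1=[N:5][CH2:3][C@H:8]2C(=O)OC[C@@H:4]12`. As drawn, from left to right, this step is a 1,3-dipolar cycloaddition of a nitrile ylide to an alkene.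

What must change can be read off the two sides. C2-C4 forms and C3-C8 forms, each a new bond. C4-C8 drops to a single bond. The product as drawn holds two five-membered rings that share an edge. On the product side C2 is doubly bonded to N5, and the formal charges on N5 and C3 are gone. Both C4 and C8 are drawn with a defined configuration. All of this comes from the drawing alone, and a drawing carries no energies.

Any claim beyond it needs a yardstick. As a convention, energies are given in electronic energy at B3LYP-D3(BJ)/def2-SVP in the gas phase and a barrier is counted from the complex of the two partners, unless something else is named. Likewise, the bond orders are of Wiberg's kind, in the IAO basis. The path has a single stage.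

Where, then, does the transition state lie? The transition state comes at 42% of the stretch of the path in which the bonds change. And how far have the bond changes come by then? Judged by how far the bond changes have come at the transition state, 22% on average (under 40% early, over 60% late), the transition state is early; the per cent of the stretch says where it lies on the way, which is another measure.

What separates C2 from C4 at that point, and C3 from C8? Once 42% of the stretch of the path in which the bonds change lies behind, the electronic energy at B3LYP-D3(BJ)/def2-SVP in the gas phase has come to 6.5 kcal/mol above the complex of the two partners; C2-C4 measures 2.34 Å (bond order 0.26), C3-C8 measures 2.62 Å (0.17).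

How high is the barrier? The calculation gives a 6.5 kcal/mol barrier in electronic energy above the complex of the two partners at B3LYP-D3(BJ)/def2-SVP in the gas phase. A second figure for the same barrier is a 7.6 kcal/mol barrier in electronic energy above the complex of the two partners at ωB97M-V/def2-TZVP//B3LYP-D3(BJ)/def2-SVP in the gas phase.

Now C2-C4 and C3-C8 once more: what do they measure beyond the transition state? Once 73% of the stretch of the path in which the bonds change lies behind, the electronic energy at B3LYP-D3(BJ)/def2-SVP in the gas phase has come to 11.0 kcal/mol below the complex of the two partners; C2-C4 measures 1.93 Å (bond order 0.73), C3-C8 measures 2.14 Å (0.62).

From the point at 73% of that stretch the energy has 50.2 kcal/mol yet to fall to the minimum at the product end of the path. For the step as a whole, the calculation finds a -61.2 kcal/mol reaction energy in electronic energy between the minima at the two ends of the path at B3LYP-D3(BJ)/def2-SVP in the gas phase. For steps of this kind the more reliable ωB97M-V/def2-TZVP puts the reaction energy about 8 kcal/mol lower than B3LYP-D3(BJ)/def2-SVP does, which would make it about -69 kcal/mol for this step.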